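`OC/[CH:6]=[CH:1]/[CH:7]=[CH:8]/CCC[CH:5]=[CH2:4]`

Start with what the drawing gives you. A hydroxymethyl group sits on C6, and from C6 the chain runs through C1 and C7 to C8, with double bonds at C1-C6 and C8-C7, so these four carbons form a diene. C1 and C7 each carry one hydrogen and nothing else. What sits on C8? A tether of three methylene groups, and it ends at C5. C5 has a double bond to C4, and C4 is a plain methylene end. So the diene and the second double bond belong to one molecule, joined by that tether.

Here is the step as drawn: `OC/[CH:6]=[CH:1]/[CH:7]=[CH:8]/CCC[CH:5]=[CH2:4]>>OC[C@H:6]1[CH2:4][C@@H:5]2CCC[C@H:8]2[CH:7]=[CH:1]1`

The step drawn here, read from left to right, is an intramolecular Diels-Alder reaction.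

Compare the two sides and you can name the changes. C8-C5 forms and C6-C4 forms, so two new bonds appear. C7-C1 rises to a double bond. C8-C7, C1-C6 and C5-C4 each drop to a single bond. The drawn product holds a five-membered ring fused to a six-membered ring.

You need two conventions for the walk along the path. Unless something else is named, an energy here is an electronic energy at B3LYP-D3(BJ)/def2-SVP in the gas phase and a barrier is counted from the minimum at the reactant end of the path. Bond orders are Wiberg bond orders in the IAO basis and charges are IAO charges.

Now keep your eye on C8, C5, C6 and C4. Where does the transition state lie? 48% of the stretch of the path in which the bonds change lies before the transition state. Take C8-C5 and C6-C4 at that place: 48% into the stretch of the path in which the bonds change, the electronic energy at B3LYP-D3(BJ)/def2-SVP in the gas phase stands at 19.9 kcal/mol above the minimum at the reactant end of the path; C8-C5 is 2.21 Å long (bond order 0.36), C6-C4 is 2.24 Å long (0.37). The two rings meet at C8-C5, and at the transition state their fusion is trans.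

How high is the climb? The calculation puts it at a 19.9 kcal/mol barrier in electronic energy above the minimum at the reactant end of the path at B3LYP-D3(BJ)/def2-SVP in the gas phase. Beside that figure stands a 24.2 kcal/mol barrier in electronic energy above the minimum at the reactant end of the path at ωB97M-V/def2-TZVP//B3LYP-D3(BJ)/def2-SVP in the gas phase.

How far have the forming bonds come at the transition state? The two forming bonds have made 37% of their change in bond order at the transition state, on average: by that measure (under 40% early, over 60% late) it is early; where it lies on the way, in per cent of the stretch, is another measure.

Do C8-C5 and C6-C4 change together or one after the other? Along the path C6-C4 and C8-C5 change together. And at the transition state itself, which of the two has come further? At the transition state, C6-C4 and C8-C5 are about equally far along. Where along the stretch is each bond half changed? C8-C5 is half changed at 56% of the stretch of the path in which the bonds change, and C6-C4 is half changed at 55% of that stretch. Along the path the bonds change in one stage.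

Now turn again to C8-C5 and C6-C4: 99% into the stretch of the path in which the bonds change, the electronic energy at B3LYP-D3(BJ)/def2-SVP in the gas phase stands at 18.7 kcal/mol below the minimum at the reactant end of the path; C8-C5 is 1.64 Å long (bond order 0.93), C6-C4 is 1.70 Å long (0.94). At 99% of that stretch the path is not yet at its end: the energy there lies 15.6 kcal/mol above the minimum at the product end of the path. The step has a reaction energy that comes to -34.3 kcal/mol in electronic energy between the minima at the two ends of the path at B3LYP-D3(BJ)/def2-SVP in the gas phase.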